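`CC[C:2]#[N+:6][CH2-:8].C[Se][CH:3]=[CH2:4]>>CC[C:2]1=[N:6][CH2:8][C@H:3]([Se]C)[CH2:4]1`

`CC[C:2]#[N+:6][CH2-:8].CC(=O)O[CH:3]=[CH2:4]>>CC[C:2]1=[N:6][CH2:8][C@@H:3](OC(C)=O)[CH2:4]1`

Read from left to right, both reactions drawn here are of one class: each is a 1,3-dipolar cycloaddition of a nitrile ylide to an alkene.

One group separates the two structures: the substituent on C3 of the alkene. The methylseleno member carries a methylseleno group there, attached through selenium; the acetoxy member carries an acetoxy group, attached through its single-bonded oxygen. The other partner is the same molecule in both reactions: a nitrile ylide with an ethyl group on C2, the formal positive charge on the middle atom N6, and the formal negative charge on the methylene end C8. The alkene offers C3 and its unsubstituted methylene end C4. Two bonds form, C2-C4 and C8-C3, and none breaks. C4-C3 drops to a single bond. C3 is itself an atom that gains a new bond, so the changed group sits directly on a reacting atom. Each product is a five-membered ring of C2, N6, C8, C3 and C4, with one carbon-nitrogen double bond at the ethyl-bearing carbon. The methylseleno or acetoxy group stands on the ring at C3, between the ring methylene groups C8 and C4.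

The two barriers have the same kind of zero: the separated molecules; the energies at both levels rest on the geometries optimised at B3LYP-D3(BJ)/def2-SVP; the numbers compared are electronic energies in the gas phase; two barriers that lie 1.0 kcal/mol or less apart count as too close to call.

For the methylseleno member the barrier at B3LYP-D3(BJ)/def2-SVP is 2.3 kcal/mol, for the acetoxy member it is 3.1 kcal/mol: 0.8 kcal/mol apart, and so too close to call.

At ωB97M-V/def2-TZVP the calculation gives 4.6 kcal/mol for the methylseleno member and 5.9 kcal/mol for the acetoxy member; between the two lies a gap of 1.3 kcal/mol, the methylseleno member being the lower.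

Going from B3LYP-D3(BJ)/def2-SVP to ωB97M-V/def2-TZVP, the barrier of the methylseleno member moves by +2.3 kcal/mol, that of the acetoxy member by +2.8 kcal/mol; taken as the acetoxy member's barrier less the methylseleno member's, the gap is +0.8 kcal/mol at B3LYP-D3(BJ)/def2-SVP and +1.3 kcal/mol at ωB97M-V/def2-TZVP, a move of 0.5 kcal/mol.

Across 84 counted pairs of 96 reactions in this class, the median size of a barrier's move is 2.8 kcal/mol, that of a gap's move 0.2 kcal/mol; 0.5 kcal/mol or less is the move of eight gaps in ten; of the 57 pairs with a called gap at B3LYP-D3(BJ)/def2-SVP the order is the same at ωB97M-V/def2-TZVP for 56, the other way round for none and too close to call for 1; the class's count takes in this pair too.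

Where a further pair of the class comes in, the gap at B3LYP-D3(BJ)/def2-SVP carries over to ωB97M-V/def2-TZVP as it is, within 0.5 kcal/mol in eight cases of ten; against a gap's 0.2 kcal/mol, a barrier's own median move is 2.8 kcal/mol: twice as much or more; what is counted is what the change of level does to a pair's gap, not the error of either level.

This pair's gap moves by 0.5 kcal/mol, within the allowance of 0.5 kcal/mol; and an order that cannot be called at B3LYP-D3(BJ)/def2-SVP is called at ωB97M-V/def2-TZVP: the lower barrier is the methylseleno member's.

How often such an estimate holds was counted on some computed cases of the class; for further cases it may hold less often.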